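What is the barrier of the step `C1C[C:9](=[CH2:4])[C:2]1=[CH2:1].C1CC([CH:7]=[O:5])C1>>C1CC([C@@H:7]2[CH2:1][C:2]3=[C:9](CC3)[CH2:4][O:5]2)C1`, and what values can be quoted for it?

C7 is an aldehyde carbon: it carries one hydrogen and a cyclobutyl group, and it is doubly bonded to O5. C1 and C4 are methylene ends of the other molecule. C1 is doubly bonded to C2 and C4 is doubly bonded to C9, while C2 and C9 are neighbours in a four-membered ring. Two bonds form: C1-C7 forms and C4-O5 forms. C2-C9 rises to a double bond. C1-C2 drops to a single bond, C9-C4 drops to a single bond and C7-O5 drops to a single bond. The product holds a new six-membered ring, made up of C7, C1, C2, C9, C4 and O5.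

As drawn, from left to right, this step is a hetero-Diels-Alder reaction of a diene with a heterodienophile.

The forecaster reasoned that the four-membered ring would keep the two methylene groups ready for reaction at no conformational price. It judged the cyclobutyl group to be an ordinary alkyl group, and it assumed that the diene had only alkyl substitution as well. With no withdrawing group or Lewis acid to polarise the partners, the orbital match between diene and carbonyl was expected to be modest, and that should keep the barrier from being an easy one. For the energy of the whole step, the forecaster reasoned that two pi bonds would be traded for two sigma bonds. It thought that the new double bond inside the four-membered ring would erode part of that gain. It concluded that the bond gain should outweigh this penalty and that the step should run downhill.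

Energies are given in electronic energy at ωB97M-V/def2-TZVP//B3LYP-D3(BJ)/def2-SVP in the gas phase and a barrier is counted from the separated molecules, unless something else is named. The transition state computed for this step is the exo one; the endo one lies lower in energy. The calculation gives a barrier of 26.1 kcal/mol in electronic energy above the separated molecules at ωB97M-V/def2-TZVP//B3LYP-D3(BJ)/def2-SVP in the gas phase. The blind forecast of 27.0 kcal/mol for the barrier in electronic energy above the separated molecules at ωB97M-V/def2-TZVP//B3LYP-D3(BJ)/def2-SVP in the gas phase proved 0.9 kcal/mol too high, which counts as a hit.

The same saddle point carries a value at each level: keeping the structures of the saddle point and of the minima on both sides as B3LYP-D3(BJ)/def2-SVP gave them, the barrier in electronic energy above the separated molecules in the gas phase is 20.9 kcal/mol at B3LYP-D3(BJ)/def2-SVP, 18.5 kcal/mol at PBE0-D3(BJ)/def2-SVP, 21.0 kcal/mol at PBE0-D3(BJ)/def2-TZVP, 24.2 kcal/mol at ωB97X-D/def2-SVP and 26.1 kcal/mol at ωB97M-V/def2-TZVP. Each value can also be read against the level that supplied the geometry. With B3LYP-D3(BJ)/def2-SVP as the reference, PBE0-D3(BJ)/def2-SVP//B3LYP-D3(BJ)/def2-SVP gives a barrier, counted from the separated molecules, that is 2.4 kcal/mol lower, in electronic energy in the gas phase. In the same comparison, with B3LYP-D3(BJ)/def2-SVP as the reference, PBE0-D3(BJ)/def2-TZVP//B3LYP-D3(BJ)/def2-SVP moves the barrier, counted from the separated molecules, by no more than 0.1 kcal/mol, in electronic energy in the gas phase: the two values count as about the same. The third comparison has the same form: with B3LYP-D3(BJ)/def2-SVP as the reference, ωB97X-D/def2-SVP//B3LYP-D3(BJ)/def2-SVP gives a barrier, counted from the separated molecules, that is 3.3 kcal/mol higher, in electronic energy in the gas phase.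

The medium is the last thing varied. Going from the gas phase to a conductor-like polarizable continuum model of acetonitrile at B3LYP-D3(BJ)/def2-SVP, in electronic energy, raises the barrier, counted from the separated molecules, by 1.5 kcal/mol, and going from the gas phase to the SMD (solvation model based on density) continuum model of acetonitrile at B3LYP-D3(BJ)/def2-SVP, in electronic energy, raises the barrier, counted from the separated molecules, by 1.1 kcal/mol. With the second solvent, going from the gas phase to a conductor-like polarizable continuum model of toluene at B3LYP-D3(BJ)/def2-SVP, in electronic energy, moves the barrier, counted from the separated molecules, by 0.8 kcal/mol: the two values count as about the same, and going from the gas phase to the SMD (solvation model based on density) continuum model of toluene at B3LYP-D3(BJ)/def2-SVP, in electronic energy, moves the barrier, counted from the separated molecules, by 0.7 kcal/mol: the two values count as about the same.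

The step leads to `C1CC([C@@H]2CC3=C(CC3)CO2)C1`. It has a reaction energy of -14.8 kcal/mol in electronic energy between the minima at the two ends of the path at B3LYP-D3(BJ)/def2-SVP in the gas phase. It also has a reaction energy of -18.1 kcal/mol in electronic energy between the minima at the two ends of the path at ωB97M-V/def2-TZVP//B3LYP-D3(BJ)/def2-SVP in the gas phase. The step further has a reaction energy of -24.1 kcal/mol in electronic energy between the separate, relaxed molecules of the two sides at ωB97M-V/def2-TZVP//B3LYP-D3(BJ)/def2-SVP in the gas phase. The blind forecast of -23.0 kcal/mol for the reaction energy in electronic energy between the separate, relaxed molecules of the two sides at ωB97M-V/def2-TZVP//B3LYP-D3(BJ)/def2-SVP in the gas phase proved 1.1 kcal/mol too high, which counts as a hit.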